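`c1cc([N+:2]([CH-:1][CH:6]=[CH2:7])=[CH2:3])ccn1`

The nitrogen N2 of the reactant carries a pyridine ring, attached through the ring carbon opposite the pyridine nitrogen, and two carbon arms. One arm is the methylene carbon C3, double-bonded to N2 and bearing two hydrogens. The other arm begins at C1, which bears one hydrogen and is joined by a single bond to a vinyl group made up of C6 and C7, with C6 bearing one hydrogen and C7 the terminal methylene carbon with two. The formal charges sit on neighbouring atoms: positive on N2, negative on C1, with a net charge of zero. Neither C3 nor C7 carries any group beyond its hydrogens. The step as drawn is `c1cc([N+:2]([CH-:1][CH:6]=[CH2:7])=[CH2:3])ccn1>>c1cc([N:2]2[CH:1]=[CH:6][CH2:7][CH2:3]2)ccn1`. The step drawn here, read from left to right, is a 1,5-electrocyclisation of a C-vinyl azomethine ylide.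

Read along the chain, the reactant runs C3, N2, C1, C6, C7, so the two methylene carbons C3 and C7 stand at its ends. Between these two ends, C3-C7 forms. No bond breaks as drawn, and three other bonds change order in the same step: N2-C3 drops to a single bond, C6-C7 drops to a single bond, and C1-C6 rises to a double bond. The product holds a new five-membered ring of one nitrogen and four carbons. In it, N2 is neutral and bears three single bonds, while C1 and C6 share the ring's double bond and C3 and C7 are saturated methylene carbons. The pyridine ring stands unchanged on N2 in both structures.

On geometries from B3LYP-D3(BJ)/def2-SVP throughout: electronic energies in the gas phase, with barriers from the reactant at its lowest located minimum. This step's barrier is 8.2 kcal/mol at M06-2X/def2-TZVP and 6.7 kcal/mol at ωB97M-V/def2-TZVP: it moves by -1.5 kcal/mol. The class's own record, 93 steps computed alike: a median move of -1.6 kcal/mol, eight of ten from -2.4 kcal/mol to -1.4 kcal/mol: this step lies inside that span. For a next step of this class computed alike: add the class's median to the barrier at M06-2X/def2-TZVP and allow for 0.8 kcal/mol: in eight of ten or more of these steps the sum lay that near the barrier at ωB97M-V/def2-TZVP. For this step the sum is 6.6 kcal/mol and the barrier at ωB97M-V/def2-TZVP 6.7 kcal/mol: 0.1 kcal/mol apart, within the allowance; with nothing added the two barriers lie 1.5 kcal/mol apart; this step is itself among the 93 steps counted.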